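We start with the allyl member as drawn, `C=CC[N:6]=[N+:4]=[N-:1].FC(F)(F)OC[C:3]#[CH:2]>>C=CC[n:6]1[n:4][n:1][c:3](COC(F)(F)F)[cH:2]1`, and read off what sits on the reacting atoms. N6 of the azide carries the allyl group, N4 stands in the middle of the nitrogen chain, and N1 is its bare terminal atom. The alkyne `[CH:2]#[C:3]COC(F)(F)F` appears in all four members: C2 bears a hydrogen, and C3 bears a methylene group tied through oxygen to a trifluoromethyl group. Two bonds form, N6-C2 and N1-C3, and the drawn product has a five-membered ring of N6, N4, N1, C3 and C2.

What differs between the members is the group on N6, the azide nitrogen that bonds to C2. Besides the allyl azide we have `CC(C)N=[N+]=[N-]` with its isopropyl group, `CCN=[N+]=[N-]` with its ethyl group, and `COCN=[N+]=[N-]` with its methoxymethyl group. Allyl, ethyl and methoxymethyl all attach through a methylene group. Beyond that methylene we find a carbon-carbon double bond in allyl, a methyl group in ethyl and an oxygen in methoxymethyl. The isopropyl group attaches through a carbon that bears two methyl groups.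

The forecaster reasoned that the alkyne would be electron-poor and that the azide would act as the electron-rich partner. It reasoned that a stronger donor on the azide would lower the barrier. The forecaster expected that electronic effects would decide the order. The forecaster argued that isopropyl would be the strongest donor and would have the lowest barrier, with ethyl just above it. The forecaster judged that allyl would be a slightly weaker donor than ethyl and would sit just above it. The forecaster reasoned that the oxygen of methoxymethyl would deplete the azide by its inductive pull and would give the highest barrier.

Turning to the energies, energies are given in electronic energy at ωB97M-V/def2-TZVP//B3LYP-D3(BJ)/def2-SVP in the gas phase and a barrier is counted from the separated molecules, unless something else is named. The blind forecast that the barriers would rise in the order the isopropyl member, the ethyl member, the allyl member and the methoxymethyl member stays open: the calculation does not settle it: in rising order of the barrier in electronic energy above the separated molecules at ωB97M-V/def2-TZVP//B3LYP-D3(BJ)/def2-SVP in the gas phase: the isopropyl member, 16.5 kcal/mol, and the ethyl member, 16.6 kcal/mol, and the methoxymethyl member, 16.6 kcal/mol, and the allyl member, 16.8 kcal/mol, about the same. We also note a range of 0.3 kcal/mol between the lowest and the highest value of the barrier in electronic energy above the separated molecules at ωB97M-V/def2-TZVP//B3LYP-D3(BJ)/def2-SVP in the gas phase in the series.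

Does the reaction energy move from member to member? The calculation gives a reaction energy for the allyl member of -78.2 kcal/mol in electronic energy between the separate, relaxed molecules of the two sides at ωB97M-V/def2-TZVP//B3LYP-D3(BJ)/def2-SVP in the gas phase. Beside it we write a reaction energy for the isopropyl member of -78.0 kcal/mol in electronic energy between the separate, relaxed molecules of the two sides at ωB97M-V/def2-TZVP//B3LYP-D3(BJ)/def2-SVP in the gas phase. Then comes a reaction energy for the ethyl member of -78.7 kcal/mol in electronic energy between the separate, relaxed molecules of the two sides at ωB97M-V/def2-TZVP//B3LYP-D3(BJ)/def2-SVP in the gas phase. We close this round with a reaction energy for the methoxymethyl member of -77.1 kcal/mol in electronic energy between the separate, relaxed molecules of the two sides at ωB97M-V/def2-TZVP//B3LYP-D3(BJ)/def2-SVP in the gas phase.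

Now we turn to bonds and charges, where bond orders are Wiberg bond orders in the IAO basis and charges are IAO charges, at B3LYP-D3(BJ)/def2-SVP. How far have the two new bonds come at the saddle point? The transition state is early in all four members. N6-C2 has made 22% of its change in bond order at the transition state of the allyl member, and N1-C3 has made 20% of its change in bond order. Moving along the board, N6-C2 has made 23% of its change in bond order at the transition state of the isopropyl member, and N1-C3 has made 20% of its change in bond order. N6-C2 has made 23% of its change in bond order at the transition state of the ethyl member, and N1-C3 has made 19% of its change in bond order. N6-C2 and N1-C3 are about equally far along at the transition state of the ethyl member. For the fourth azide, N6-C2 has made 23% of its change in bond order at the transition state of the methoxymethyl member, and N1-C3 has made 20% of its change in bond order.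

What distance separates the two atoms of the second new bond? The optimised structures have N1-C3 measuring 2.24 Å at the transition state of the allyl member and N1-C3 measuring 2.25 Å at the transition state of the isopropyl member. Beside these we put N1-C3 measuring 2.26 Å at the transition state of the ethyl member and N1-C3 measuring 2.24 Å at the transition state of the methoxymethyl member.

We end on the charge at the nitrogen that bears the varied group, with -0.19 e on N6 at the transition state of the allyl member and -0.19 e on N6 at the transition state of the isopropyl member. The remaining two members carry -0.19 e on N6 at the transition state of the ethyl member and -0.21 e on N6 at the transition state of the methoxymethyl member.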